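`CC(C)(C)[C@@H:1]1[CH:6]=[CH:7][CH2:9][S@:3](=O)[O:8]1`

Start with the ring, notes for later me: six members, running C1, C6, C7, C9, S3, O8 and back to C1. C1 carries the tert-butyl group and one hydrogen, C6 and C7 share the ring's double bond, C9 is a methylene between C7 and S3, and S3 bears an oxygen outside the ring besides O8. The step as drawn: `CC(C)(C)[C@@H:1]1[CH:6]=[CH:7][CH2:9][S@:3](=O)[O:8]1>>CC(C)(C)/[CH:1]=[CH:6]\[CH:7]=[CH2:9].O=[S:3]=[O:8]`. As drawn, from left to right, this step is a retro-hetero-Diels-Alder loss of sulfur dioxide from a sultine to a diene.

Comparing the two sides atom by atom, C9-S3 and C1-O8 break, so the ring comes apart into two molecules. C1, C6, C7 and C9 end up as the four-carbon chain of the diene, and S3 leaves with both of its oxygens. C9-C7 rises to a double bond, C6-C1 rises to a double bond, C7-C6 drops to a single bond, and O8-S3 rises to a double bond. The double bond between C1 and C6 is drawn with the tert-butyl group and C7 on the same side. C1 and S3 are drawn as stereocentres in the reactant, and neither remains one on the right-hand side.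

Now the path itself. Conventions for these notes: what follows is electronic energy at B3LYP-D3(BJ)/def2-SVP in the gas phase wherever nothing else is named, with each barrier counted from the minimum at the reactant end of the path. Also, bond orders are Wiberg bond orders in the IAO basis. The two bonds to watch are C9-S3 and C1-O8: at 4% of the stretch of the path in which the bonds change the electronic energy at B3LYP-D3(BJ)/def2-SVP in the gas phase is 5.4 kcal/mol above the minimum at the reactant end of the path, with C9-S3 at 2.01 Å (bond order 0.75), C1-O8 at 1.51 Å (0.86).

The reacting atoms form a ring of six at the transition state, and the calculation has it exo. Where on the path does that transition state lie? The transition state comes at 45% of the stretch of the path in which the bonds change. And what do C9-S3 and C1-O8 look like at that spot? At 45% of the stretch of the path in which the bonds change the electronic energy at B3LYP-D3(BJ)/def2-SVP in the gas phase is 24.6 kcal/mol above the minimum at the reactant end of the path, with C9-S3 at 2.34 Å (bond order 0.39), C1-O8 at 2.05 Å (0.32). How high is the climb? It comes out as a 24.6 kcal/mol barrier in electronic energy above the minimum at the reactant end of the path at B3LYP-D3(BJ)/def2-SVP in the gas phase. The same geometry also carries a 31.5 kcal/mol barrier in electronic energy above the minimum at the reactant end of the path at ωB97M-V/def2-TZVP//B3LYP-D3(BJ)/def2-SVP in the gas phase. How far have the breaking bonds changed at the saddle point? The two breaking bonds have made 61% of their change in bond order at the transition state, on average: by that measure (under 40% early, over 60% late) it is late; where it lies on the way, in per cent of the stretch, is another measure. The path runs in one stage.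

Look again at C9-S3 and C1-O8: at 98% of the stretch of the path in which the bonds change the electronic energy at B3LYP-D3(BJ)/def2-SVP in the gas phase is 17.3 kcal/mol above the minimum at the reactant end of the path, with C9-S3 at 2.76 Å (bond order 0.11), C1-O8 at 2.64 Å (0.04). At 98% of that stretch the path is not yet at its end: the energy there lies 2.6 kcal/mol above the minimum at the product end of the path. The calculation gives a 14.7 kcal/mol reaction energy in electronic energy between the minima at the two ends of the path at B3LYP-D3(BJ)/def2-SVP in the gas phase.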